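We begin at the board with what is drawn: `c1cncc([C:3](/[CH:8]=[CH:1]\[CH3:9])=[O:4])c1>>c1cncc(/[C:3](=[CH:8]/[CH:1]=[CH2:9])[OH:4])c1`. On the left, C3 carries the pyridine ring and the carbonyl oxygen O4. On its other side a chain of three carbons runs from C8 through C1 to C9, and C9 is a methyl carbon, the one that holds H9. C8 stands next to the carbonyl carbon, and a double bond joins it to C1. On the right, the former H9 stands on O4, C3 carries a hydroxyl group and the pyridine ring, and C9 has become a methylene end. Let us trace the electrons along the chain. H9-C9 breaks and H9-O4 forms. C9-C1 gains double-bond character, C1-C8 drops to a single bond, C8-C3 rises to a double bond, and C3-O4 drops to a single bond.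

As drawn, from left to right, this step is a [1,5] sigmatropic shift of hydrogen from a methyl group, cis to the carbonyl group, to the oxygen of an enone or enal, giving a dienol.

The saddle point and the minima on both sides were optimised at B3LYP-D3(BJ)/def2-SVP, in gas phase. We have three questions for the board. How high does the saddle point stand above the ketone? What does the step cost from one end to the other? And how far do those two numbers differ when we keep these geometries and change the level?

Unless something else is named, an energy here is an electronic energy at B3LYP-D3(BJ)/def2-SVP in the gas phase and a barrier is counted from the reactant at its lowest located minimum. At the level of the geometry, the path from the ketone to the dienol has a barrier that comes to 27.9 kcal/mol in electronic energy above the reactant at its lowest located minimum at B3LYP-D3(BJ)/def2-SVP in the gas phase. Between its two ends the calculation gives a reaction energy that comes to 9.6 kcal/mol in electronic energy between the reactant and the product, each at its lowest located minimum at B3LYP-D3(BJ)/def2-SVP in the gas phase.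

Now we take the single points on these geometries, one basis set after the other. For the same step we now write down a barrier that comes to 31.7 kcal/mol in electronic energy above the reactant at its lowest located minimum at ωB97X-D/6-311+G(d,p)//B3LYP-D3(BJ)/def2-SVP in the gas phase. Going from B3LYP-D3(BJ)/def2-SVP to ωB97X-D/6-311+G(d,p)//B3LYP-D3(BJ)/def2-SVP, in electronic energy in the gas phase, raises the barrier, counted from the reactant at its lowest located minimum, by 3.8 kcal/mol. Beside it on the board goes a reaction energy that comes to 10.3 kcal/mol in electronic energy between the reactant and the product, each at its lowest located minimum at ωB97X-D/6-311+G(d,p)//B3LYP-D3(BJ)/def2-SVP in the gas phase.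

In the last column, the end points of the step are separated by a reaction energy that comes to 10.0 kcal/mol in electronic energy between the reactant and the product, each at its lowest located minimum at ωB97X-D/def2-TZVP//B3LYP-D3(BJ)/def2-SVP in the gas phase. For the saddle point, this column holds a barrier that comes to 31.3 kcal/mol in electronic energy above the reactant at its lowest located minimum at ωB97X-D/def2-TZVP//B3LYP-D3(BJ)/def2-SVP in the gas phase. Going from B3LYP-D3(BJ)/def2-SVP to ωB97X-D/def2-TZVP//B3LYP-D3(BJ)/def2-SVP, in electronic energy in the gas phase, raises the barrier, counted from the reactant at its lowest located minimum, by 3.4 kcal/mol.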